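Which groups sit on or next to the reacting atoms of `CO[c:7]1[cH:2][cH:5]o[cH:6]1.C/[N:1]=[CH:8]/c1cccnc1>>CO[C:7]1=[CH:2][C@H:5]2O[C@@H:6]1[N:1](C)[C@H:8]2c1cccnc1`? In the five-membered ring, a methoxy group stands on C7, and C7 is bonded to C2 and C6. C5 and C6 are the two ring carbons bonded to the ring oxygen. In the other molecule, a methyl group stands on N1 and a pyridine ring stands on C8.

Which bonds change? Two bonds form, C5-C8 and C6-N1. C2-C7 rises to a double bond. C5-C2 drops to a single bond, C7-C6 drops to a single bond and C8-N1 drops to a single bond. At the transition state the reacting atoms form a ring of six atoms, and the arrangement is endo. The step drawn here, read from left to right, is a hetero-Diels-Alder reaction of a diene with a heterodienophile.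

What might the structures alone suggest about the energy? The forecaster reasoned that the methoxy group would concentrate electron density at C6. It reasoned that C8 would be the electron-poor end of the imine and N1 the richer end. It judged that C6 would pair with N1, so the electronic match should be imperfect. It thought that the oxygen-bridged bicycle would cost energy, while the two new sigma bonds and the weak carbon-nitrogen pi bond should pay some back. It concluded that the step would be sluggish and that the reaction would run downhill in electronic energy.

How high is the climb? For this question, unless something else is named, an energy here is an electronic energy at ωB97M-V/def2-TZVP on geometries from B3LYP-D3(BJ)/def2-SVP in the gas phase and a barrier is counted from the separated molecules. The calculation gives a 26.7 kcal/mol barrier at ωB97M-V/def2-TZVP//B3LYP-D3(BJ)/def2-SVP in the gas phase, in electronic energy, above the separated molecules. For the height of the saddle point, the blind forecast of 27.0 kcal/mol for the barrier in electronic energy above the separated molecules at ωB97M-V/def2-TZVP//B3LYP-D3(BJ)/def2-SVP in the gas phase was 0.3 kcal/mol too high, which counts as a hit.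

What becomes of this number in other kinds of energy? Zero-point energy brings a 28.2 kcal/mol barrier at ωB97M-V/def2-TZVP//B3LYP-D3(BJ)/def2-SVP in the gas phase, in electronic energy with zero-point energy, above the separated molecules. Enthalpy gives a 27.5 kcal/mol barrier at ωB97M-V/def2-TZVP//B3LYP-D3(BJ)/def2-SVP in the gas phase, in enthalpy, above the separated molecules. The next kind is free energy, with a 42.3 kcal/mol barrier at ωB97M-V/def2-TZVP//B3LYP-D3(BJ)/def2-SVP in the gas phase, in free energy (harmonic, 1 atm), above the separated molecules. Treating the low modes separately gives a 42.8 kcal/mol barrier at ωB97M-V/def2-TZVP//B3LYP-D3(BJ)/def2-SVP in the gas phase, in free energy (low modes after Grimme, 1 atm), above the separated molecules.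

The standard state of a free energy for dissolved molecules is the fixed reference concentration to which each species is referred. On that reference the harmonic treatment gives a 40.4 kcal/mol barrier at ωB97M-V/def2-TZVP//B3LYP-D3(BJ)/def2-SVP in the gas phase, in free energy (harmonic, 1 M), above the separated molecules. The low-mode treatment on that reference gives a 40.9 kcal/mol barrier at ωB97M-V/def2-TZVP//B3LYP-D3(BJ)/def2-SVP in the gas phase, in free energy (low modes after Grimme, 1 M), above the separated molecules.

What do other levels make of the same structures? One set of structures, the saddle point and the minima on both sides as optimised at B3LYP-D3(BJ)/def2-SVP, gives a barrier in electronic energy above the separated molecules in the gas phase of 22.2 kcal/mol at B3LYP-D3(BJ)/def2-SVP, 34.4 kcal/mol at B3LYP/6-31G(d), 27.3 kcal/mol at B3LYP-D3(BJ)/def2-TZVP, 23.1 kcal/mol at M06-2X/6-31G(d) and 26.7 kcal/mol at ωB97M-V/def2-TZVP. Three comparisons come from this. Set against B3LYP-D3(BJ)/def2-SVP, B3LYP/6-31G(d)//B3LYP-D3(BJ)/def2-SVP raises the barrier, counted from the separated molecules, by 12.2 kcal/mol; both barriers are in electronic energy in the gas phase. Next, set against B3LYP-D3(BJ)/def2-SVP, B3LYP-D3(BJ)/def2-TZVP//B3LYP-D3(BJ)/def2-SVP raises the barrier, counted from the separated molecules, by 5.1 kcal/mol; both barriers are in electronic energy in the gas phase. Last, set against B3LYP-D3(BJ)/def2-SVP, M06-2X/6-31G(d)//B3LYP-D3(BJ)/def2-SVP moves the barrier, counted from the separated molecules, by 0.9 kcal/mol: the two values count as about the same; both barriers are in electronic energy in the gas phase.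

Where does the step lead? The step has a reaction energy of -8.7 kcal/mol at ωB97M-V/def2-TZVP//B3LYP-D3(BJ)/def2-SVP in the gas phase, in electronic energy, between the separate, relaxed molecules of the two sides. The blind forecast of -4.0 kcal/mol for the reaction energy in electronic energy between the separate, relaxed molecules of the two sides at ωB97M-V/def2-TZVP//B3LYP-D3(BJ)/def2-SVP in the gas phase was 4.7 kcal/mol too high. The path has a reaction energy of -3.6 kcal/mol at ωB97M-V/def2-TZVP//B3LYP-D3(BJ)/def2-SVP in the gas phase, in electronic energy, between the minima at the two ends of the path. It also has a reaction energy of 4.0 kcal/mol at B3LYP-D3(BJ)/def2-SVP in the gas phase, in electronic energy, between the minima at the two ends of the path.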